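How many ways can this dipole and this boron-bearing alkene join, and how high is the barrier on each way?

Begin with the ring of five atoms in which the bonds change. The dipole `CC(=O)/[CH:2]=[N+:4](/C)[O-:3]` brings three of them, C2, N4 and O3 in a row, with the acetyl group on C2 and a methyl group on N4. The alkene `COB(OC)[CH:9]=[CH2:1]` brings the other two: C9, which carries the dimethoxyboryl group, and C1, the methylene end.

Two new bonds close that ring, and the alkene has two ends to offer. C2 can bond to C9 while O3 bonds to C1, as in `CC(=O)/[CH:2]=[N+:4](/C)[O-:3].COB(OC)[CH:9]=[CH2:1]>>COB(OC)[C@H:9]1[C@@H:2](C(C)=O)[N:4](C)[O:3][CH2:1]1`. Or C2 can bond to C1 while O3 bonds to C9, as in `CC(=O)/[CH:2]=[N+:4](/C)[O-:3].COB(OC)[CH:9]=[CH2:1]>>COB(OC)[C@@H:9]1[O:3][N:4](C)[C@@H:2](C(C)=O)[CH2:1]1`. Either way C2-N4 drops to a single bond, and C9-C1 drops to a single bond.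

Each pairing then comes in two shapes. The dimethoxyboryl group can point to the side of the dipole's middle atom, which is called endo, or away from it, which is called exo. That gives four paths, named by shape and by the atom that meets the substituted carbon: exo at carbon, ending in `COB(OC)[C@@H:9]1[CH2:1][O:3][N:4](C)[C@@H:2]1C(C)=O`; endo at oxygen, ending in `COB(OC)[C@H:9]1[CH2:1][C@H:2](C(C)=O)[N:4](C)[O:3]1`; exo at oxygen, ending in `COB(OC)[C@@H:9]1[CH2:1][C@H:2](C(C)=O)[N:4](C)[O:3]1`; and endo at carbon, ending in `COB(OC)[C@H:9]1[CH2:1][O:3][N:4](C)[C@@H:2]1C(C)=O`. In all four transition states the carbonyl group on C2 is s-trans.

Three things are open. How far have the two new bonds come at each transition state? How high is each barrier? And in what do the four transition states differ?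

Take the bonds now. By bond order is meant the Wiberg bond order in the IAO basis, by charge the IAO charge, at B3LYP-D3(BJ)/def2-SVP. The pairing of C2 with C9 comes in two shapes. For the exo shape, C2-C9 stands at 35% of its change in bond order at the transition state of the exo substituted carbon at carbon path, and O3-C1 stands at 45% of its change in bond order. For the endo shape, C2-C9 stands at 37% of its change in bond order at the transition state of the endo substituted carbon at carbon path, and O3-C1 stands at 48% of its change in bond order.

Turn to the pairing of C2 with C1. For the endo shape, C2-C1 stands at 47% of its change in bond order at the transition state of the endo substituted carbon at oxygen path, and O3-C9 stands at 35% of its change in bond order. For the exo shape, C2-C1 stands at 47% of its change in bond order at the transition state of the exo substituted carbon at oxygen path, and O3-C9 stands at 36% of its change in bond order. As for the place of the saddle points along the paths, the transition state is central in all four paths.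

Now the heights. Here the level is ωB97M-V/def2-TZVP//B3LYP-D3(BJ)/def2-SVP in the gas phase, energies are told in electronic energy and a barrier is measured from the separated molecules, save where something else is named. For the four paths, in rising order of the barrier in electronic energy above the separated molecules at ωB97M-V/def2-TZVP//B3LYP-D3(BJ)/def2-SVP in the gas phase: the endo substituted carbon at carbon path, 5.8 kcal/mol; the endo substituted carbon at oxygen path, 7.3 kcal/mol, and the exo substituted carbon at carbon path, 7.4 kcal/mol, and the exo substituted carbon at oxygen path, 8.3 kcal/mol, about the same.

Set the two endo paths side by side, one from each pairing. In the calculation, the endo substituted carbon at carbon path is favoured over the endo substituted carbon at oxygen path, of the paths computed. Between those same two paths, the barrier in electronic energy above the separated molecules at ωB97M-V/def2-TZVP//B3LYP-D3(BJ)/def2-SVP in the gas phase of the endo substituted carbon at carbon path lies 1.5 kcal/mol below that of the endo substituted carbon at oxygen path. Within the pairing of C2 with C9, the barrier in electronic energy above the separated molecules at ωB97M-V/def2-TZVP//B3LYP-D3(BJ)/def2-SVP in the gas phase of the endo substituted carbon at carbon path lies 1.6 kcal/mol below that of the exo substituted carbon at carbon path. For the remaining path, the barrier in electronic energy above the separated molecules at ωB97M-V/def2-TZVP//B3LYP-D3(BJ)/def2-SVP in the gas phase of the exo substituted carbon at oxygen path lies 2.5 kcal/mol above that of the endo substituted carbon at carbon path. The series as a whole spans a range of 2.5 kcal/mol between the lowest and the highest value of the barrier in electronic energy above the separated molecules at ωB97M-V/def2-TZVP//B3LYP-D3(BJ)/def2-SVP in the gas phase in the series.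

What charge do the alkene carbons carry at each transition state? Where C9 bonds to C2, the calculation has -0.33 e on C9 at the transition state of the exo substituted carbon at carbon path and -0.32 e on C9 at the transition state of the endo substituted carbon at carbon path. Where C9 bonds to O3, the optimised structures have -0.22 e on C9 at the transition state of the endo substituted carbon at oxygen path and -0.23 e on C9 at the transition state of the exo substituted carbon at oxygen path. C1 carries -0.16 e on C1 at the transition state of the exo substituted carbon at carbon path and -0.16 e on C1 at the transition state of the endo substituted carbon at carbon path where it bonds to O3. It carries -0.27 e on C1 at the transition state of the endo substituted carbon at oxygen path and -0.27 e on C1 at the transition state of the exo substituted carbon at oxygen path where it bonds to C2.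

Each path ends in its own ring, and for these four rings, in rising order of the reaction energy in electronic energy between the separate, relaxed molecules of the two sides at ωB97M-V/def2-TZVP//B3LYP-D3(BJ)/def2-SVP in the gas phase: the exo substituted carbon at carbon path, -35.0 kcal/mol; the endo substituted carbon at carbon path, -33.4 kcal/mol; the endo substituted carbon at oxygen path, -31.5 kcal/mol, and the exo substituted carbon at oxygen path, -31.0 kcal/mol, about the same.

Two numbers remain for the endo pair compared above. One is a barrier of 0.7 kcal/mol in electronic energy above the separated molecules at B3LYP-D3(BJ)/def2-SVP in the gas phase on the endo substituted carbon at carbon path. The other is a barrier of 2.1 kcal/mol in electronic energy above the separated molecules at B3LYP-D3(BJ)/def2-SVP in the gas phase on the endo substituted carbon at oxygen path.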